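What do we mean by "the barrier" of this step, `C/[CH:2]=[CH:3]/[CH2:5][SiH2:6]C1CC1>>C[C@H:2]([CH:3]=[CH2:5])[SiH2:6]C1CC1`?

Let us start with the bonds. Si6-C2 forms and Si6-C5 breaks, so the silicon group moves from C5 to C2, from one end of the three-carbon chain to the other. C3-C2 drops to a single bond, and C5-C3 rises to a double bond. The three-membered carbon ring stands on both sides of the arrow as drawn. In the product, C2 bears four different groups, one of them the methyl group it carried from the start. As drawn, from left to right, this step is a 1,3-silyl shift of an allylsilane.

Your question now splits into smaller ones. How high does the saddle point stand? From which starting point is that height taken? And what happens to the height when the same geometries are treated at other levels?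

We need a convention for the energies. Unless something else is named, an energy here is an electronic energy at ωB97M-V/def2-TZVP on geometries from B3LYP-D3(BJ)/def2-SVP in the gas phase, and a barrier is counted from the reactant at its lowest located minimum. The calculation gives this step a barrier of 45.5 kcal/mol in electronic energy above the reactant at its lowest located minimum at ωB97M-V/def2-TZVP//B3LYP-D3(BJ)/def2-SVP in the gas phase.

Now the starting point. A barrier is a difference, and a difference needs a zero. A single molecule goes in as drawn, so separated partners play no part here. The path itself, though, begins from a minimum at its reactant end, and that minimum is a starting point of its own. The same saddle point then carries a barrier of 45.4 kcal/mol in electronic energy above the minimum at the reactant end of the path at ωB97M-V/def2-TZVP//B3LYP-D3(BJ)/def2-SVP in the gas phase.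

Next comes the level of theory. The geometries stay put, and only the energy evaluation changes. With the saddle point and the minima on both sides kept as optimised at B3LYP-D3(BJ)/def2-SVP, the barrier in electronic energy above the reactant at its lowest located minimum in the gas phase comes to 48.1 kcal/mol at B3LYP-D3(BJ)/def2-SVP, 47.6 kcal/mol at B3LYP-D3(BJ)/6-31G(d), 45.4 kcal/mol at M06-2X/6-31G(d), 45.0 kcal/mol at PBE0-D3(BJ)/def2-SVP and 45.5 kcal/mol at ωB97M-V/def2-TZVP. Take the shifts one at a time, each against the level that supplied the geometries. For the first comparison, going from B3LYP-D3(BJ)/def2-SVP to B3LYP-D3(BJ)/6-31G(d)//B3LYP-D3(BJ)/def2-SVP, in electronic energy in the gas phase, moves the barrier, counted from the reactant at its lowest located minimum, by 0.5 kcal/mol, which counts as about the same. For the second, going from B3LYP-D3(BJ)/def2-SVP to M06-2X/6-31G(d)//B3LYP-D3(BJ)/def2-SVP, in electronic energy in the gas phase, lowers the barrier, counted from the reactant at its lowest located minimum, by 2.7 kcal/mol. For the third, going from B3LYP-D3(BJ)/def2-SVP to PBE0-D3(BJ)/def2-SVP//B3LYP-D3(BJ)/def2-SVP, in electronic energy in the gas phase, lowers the barrier, counted from the reactant at its lowest located minimum, by 3.1 kcal/mol.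

Where does the step lead? The path ends with a reaction energy of 3.8 kcal/mol in electronic energy between the minima at the two ends of the path at B3LYP-D3(BJ)/def2-SVP in the gas phase. It also shows a reaction energy of 3.4 kcal/mol in electronic energy between the minima at the two ends of the path at ωB97M-V/def2-TZVP//B3LYP-D3(BJ)/def2-SVP in the gas phase.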